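Start with the groups at the reacting atoms in this reaction: `C[C:1](=[O:7])[C:9](C1CCC1)=[C:5](C)[CH3:3]>>C/[C:1]([OH:7])=[C:9](\C1CCC1)[C:5](C)=[CH2:3]`. The step drawn here, read from left to right, is a [1,5] sigmatropic shift of hydrogen from a methyl group, cis to the carbonyl group, to the oxygen of an enone or enal, giving a dienol. What is the reactant, `C[C:1](=[O:7])[C:9](=[C:5](C)[CH3:3])C1CCC1`? It is a ketone whose carbonyl carbon C1 bears O7 and a methyl group. Next to C1 stands C9, which bears a cyclobutyl group and is joined by a double bond to C5. And what sits on C5? Two methyl groups, and one of them is C3, the carbon that carries H3 in the reactant. Which atoms take part? Count along the chain from H3: C3, C5, C9, C1, O7. That chain has H3 at one end and O7 at the other. Which bonds change? H3-C3 breaks and H3-O7 forms. C1-O7 drops to a single bond, and C5-C9 drops to a single bond as well. C3-C5 rises to a double bond, and C9-C1 rises to a double bond. What does the product, `[CH2:3]=[C:5](C)/[C:9](=[C:1](/C)[OH:7])C1CCC1`, bear that is new? A hydroxyl group on C1, made up of O7 and H3, and a methylene end at C3. The two barriers are taken from the reactant at its lowest located minimum; one level serves throughout, B3LYP-D3(BJ)/def2-SVP, for geometries and harmonic frequencies too; free energies are for an ideal gas at 1 atm, 298.15 K; in this class one molecule passes through the saddle point. From electronic to Gibbs free energy a barrier adds three changes: zero-point energy, thermal enthalpy, and entropy times minus the temperature. This step's barrier: 24.6 kcal/mol in electronic energy, 23.3 kcal/mol in free energy; the correction is -1.3 kcal/mol. The corrections of 225 counted steps of the class have a median of -1.6 kcal/mol; four fifths lie from -2.0 kcal/mol to -1.2 kcal/mol; the step told here lies inside that range. Expect a further step's barrier in free energy to be its electronic barrier less 1.6 kcal/mol, with a margin of 0.4 kcal/mol, as in at least four of five counted steps of the class. Applied here the rule yields 23.0 kcal/mol, the calculation 23.3 kcal/mol; that leaves 0.3 kcal/mol, which is inside the margin.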